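A: Look at the groups in `N(c1nc(nc(n1)C[N:4](Cc1cc(ccc1)Cl)C)N)c1c(C)cccc1.[CH3:3][Cl:6]>>c1cc(C)c(cc1)Nc1nc(nc(n1)C[N+:4](Cc1cccc(Cl)c1)([CH3:3])C)N.[Cl-:6]`: N4 carries a methyl group and two methylene groups, one bound to the triazine ring and one to the chlorophenyl ring, while C3 carries three hydrogens and Cl6.

B: Which bonds have to change?

A: N4-C3 forms and C3-Cl6 breaks. The change drawn is an SN2 attack on an alkyl halide by a tertiary amine.

B: What would one expect from these structures?

A: The forecaster expected a costly step because two neutral partners would become a charge-separated ammonium and chloride pair. It reasoned that three carbon substituents would make N4 more polarisable and lower the barrier. The forecaster thought the methylene on the triazine ring would reduce the nucleophilicity of N4. It argued that the large molecule could stabilise the developing ion pair.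

B: And the shape of the transition state?

A: The forecaster pictured a late transition state with much of the charge developed. C3-Cl6 should be strongly stretched. N4-C3 should be well developed but should stay longer than in the product.

B: What does the saddle point look like in the calculation?

A: The optimised structure has lengths of 1.97 Å for N4-C3 and 2.35 Å for C3-Cl6 at the saddle. The forecast of 1.98 Å for N4-C3 proved 0.01 Å too long. The guess of 2.42 Å for C3-Cl6 turned out 0.07 Å too long.

B: What are the reference lengths on the two sides?

A: The two outer pictures give C3-Cl6 measuring 1.79 Å at the reactant end of the path and an N4-C3 distance of 1.50 Å at the product end of the path.

B: How far has each bond changed at the transition state?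

A: Wiberg bond orders and charges were taken from GFN2-xTB. The calculation yields a bond order of 0.41 for N4-C3 at the transition state and a bond order of 0.50 for C3-Cl6.

B: Which partner gives electrons?

A: The substrate has given up charge at the saddle point, and the chloromethane has taken up charge at the transition state.

B: Now the energy. How high is the climb?

A: Both energies and geometries were computed with OrbMol v2 (a neural network potential). Gas-phase free energy (1 atm, 298 K, Grimme's treatment of low modes) is meant, counted from the two partners' complex, except where stated. The climb comes out as a barrier of 36.1 kcal/mol. The blind forecast of 26.0 kcal/mol for the barrier turned out 10.1 kcal/mol too low. The barrier comes from one starting conformer. The potential stands in for ωB97M-V with def2-TZVPD.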